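In `CS[C:7]1=[C:9](C)[C@@H:5]2[CH:3]=[C:4](C)[C@H:11]1[O:8][C:1]2=O>>CS[c:7]1[cH:11][c:4](C)[cH:3][cH:5][c:9]1C.O=[C:1]=[O:8]` the bonds that have to be broken are C5-C1 and C11-O8. As drawn, from left to right, this step is a retro-Diels-Alder loss of carbon dioxide from the bicyclic adduct of a 2-pyrone and an alkyne.

The reactant `CS[C:7]1=[C:9](C)[C@@H:5]2[CH:3]=[C:4](C)[C@H:11]1[O:8][C:1]2=O` is a six-membered carbon ring of C7, C9, C5, C3, C4 and C11, spanned across C5 and C11 by a two-atom bridge of O8 and C1. That bridge makes the molecule a cyclic ester, with C1 as its carbonyl carbon. The carbon ring holds two double bonds as drawn, C9-C7 and C3-C4. C5 and C11 each carry one hydrogen. The neighbour of C5 is C9, which bears a methyl group; the neighbour of C11 is C7, which bears the methylthio group. C4 bears the second methyl group. Breaking C5-C1 and C11-O8 frees the bridge as `O=[C:1]=[O:8]`, in which O8-C1 rises to a double bond. The other product, `CS[c:7]1[cH:11][c:4](C)[cH:3][cH:5][c:9]1C`, is a benzene ring on those same six carbons. No two atoms that were apart in the reactant are bonded on the product side. Within the ring, C5-C3, C5-C9, C4-C11 and C11-C7 gain double-bond character, and C3-C4 and C9-C7 give up their drawn double bonds to become benzene ring bonds.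

The energies are electronic, in the gas phase; the geometries come from B3LYP-D3(BJ)/def2-SVP and stay the same at both levels; a reaction energy is the difference between the separate, relaxed molecules of the two sides. This step's reaction energy reads -42.0 kcal/mol at M06-2X/def2-TZVP and -38.9 kcal/mol at ωB97M-V/def2-TZVP; the shift is +3.1 kcal/mol. Over 367 counted steps of this class, the median shift is +2.7 kcal/mol, with eight of ten between +2.4 kcal/mol and +3.2 kcal/mol; among those counted, this step lies inside that span. On a further step of the class, the estimate of the reaction energy at ωB97M-V/def2-TZVP is the value at M06-2X/def2-TZVP plus 2.7 kcal/mol, allowing 0.5 kcal/mol, that span's farthest reach from its median; what the margin covers is the shift's spread among the counted steps, not the error of either level. Worked on this step, -42.0 kcal/mol plus 2.7 kcal/mol makes -39.3 kcal/mol; the calculation at ωB97M-V/def2-TZVP has -38.9 kcal/mol, 0.4 kcal/mol away, inside the margin.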